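Start with what the drawing shows. The reactant `C[CH2:5][CH:1]([NH2:4])CC[C:8](C)=[O:6]` is an open chain with a methyl ketone at one end and a primary amine further along. The carbonyl carbon C8 carries a methyl group, the oxygen O6 and a two-carbon tether that runs to C1. C1 is the carbon that bears the amino nitrogen N4, and its other neighbour is C5, the methylene of an ethyl group. H4 is one of the hydrogens on N4. The product `[H]/N=C/CCC(C)(O)CC` is an imine at one end and a tertiary alcohol at the other, and the ethyl group now sits on the alcohol carbon. With labels the change is `C[C:8](CC[CH:1]([NH2:4])[CH2:5]C)=[O:6]>>[H]/[N:4]=[CH:1]/CC[C:8](C)([OH:6])[CH2:5]C`.

The bookkeeping is plain. C5-C1 breaks and C8-C5 forms, so the ethyl group moves from the amine carbon to the carbonyl carbon. N4-H4 breaks and O6-H4 forms, so the hydrogen goes from nitrogen to oxygen. C1-N4 rises to a double bond, and C8-O6 drops to a single bond. The reacting atoms C1, N4, H4, O6, C8 and C5 form a ring of six atoms at the transition state.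

Three questions are open. Does the carbon shift go along with the hydrogen shift, or does one come ahead of the other? Where on the path does the transition state lie? How high is the climb?

Two conventions are needed to follow the path: bond orders are Wiberg bond orders in the IAO basis and charges are IAO charges. Also, unless something else is named, an energy here is an electronic energy at B3LYP-D3(BJ)/def2-SVP in the gas phase, and a barrier is counted from the minimum at the reactant end of the path.

The place to look on the way up is the ethyl group between its old and new carbon, and the hydrogen between nitrogen and oxygen. In the calculation, 26% into the stretch of the path in which the bonds change, the electronic energy at B3LYP-D3(BJ)/def2-SVP in the gas phase stands at 55.2 kcal/mol above the minimum at the reactant end of the path; C8-C5 is 2.40 Å long (bond order 0.12), O6-H4 is 1.72 Å long (0.08), C5-C1 is 2.16 Å long (0.66), N4-H4 is 1.03 Å long (0.82).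

Next comes the top of the profile, with the same four bonds to watch. As computed, the transition state lies at 52% of the stretch of the path in which the bonds change. At that spot, 52% into the stretch of the path in which the bonds change, the electronic energy at B3LYP-D3(BJ)/def2-SVP in the gas phase stands at 68.3 kcal/mol above the minimum at the reactant end of the path; C8-C5 is 2.16 Å long (bond order 0.45), O6-H4 is 1.47 Å long (0.22), C5-C1 is 2.41 Å long (0.29), N4-H4 is 1.10 Å long (0.67).

How do the carbon bond that is given up and the hydrogen pair compare there? C5-C1 is further along than N4-H4 at the transition state, and N4-H4 and O6-H4 are about equally far along at the transition state.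

What of the whole path and the sequence of events on it? The path runs in one stage. Within it, along the path C5-C1 changes before O6-H4, and along the path N4-H4 and O6-H4 change together.

That leaves the height of the climb, which is what a chemist planning to use such an ethyl shift asks about. The path's own top corresponds to a barrier in electronic energy above the minimum at the reactant end of the path at B3LYP-D3(BJ)/def2-SVP in the gas phase that comes to 68.3 kcal/mol. A single-point energy on the same geometries yields a barrier in electronic energy above the minimum at the reactant end of the path at ωB97M-V/def2-TZVP//B3LYP-D3(BJ)/def2-SVP in the gas phase that comes to 75.0 kcal/mol.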